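A: Look at this step: `[Au+:4]<-1(<-[C:5](#[C:3]1C)c1ccc(-c2c3c(cc(Cl)c2)S(=O)(N[C@@H](C)N3)=O)cc1[NH2:1])<-[P:2](C)(C)C>>[Au:4]([C:5]1=[C:3](C)[NH2+:1]c2cc(-c3c4c(cc(Cl)c3)S(N[C@@H](C)N4)(=O)=O)ccc21)<-[P:2](C)(C)C`

B: In the drawing C3-N1 forms, and Au4-C3 breaks.

A: An arrow marks a ligand atom that lends electrons to the metal, and arrows from neighbouring carbons stand together for one side-on hold.

B: At the start Au4 carries trimethylphosphine. The alkyne C5-C3 also sits on Au4, with a methyl group on C3 and, on C5, an aryl ring that carries the amino group N1.

A: The step is the attack of an ortho heteroatom on an aryl alkyne bound to gold.

B: The whole bears one positive charge, and the counterion was left out.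

A: Both energies and geometries were computed with a neural network potential named OrbMol v2.

B: In the end structure C5, C3, N1 and two aryl carbons make a five-membered ring, and N1 carries the positive charge.

A: This is one step of the cycle, from a complex taken as already formed.

B: Good, and what did the forecast say?

A: The forecaster saw the drawing, the kind of step, the method and a note on the starting form, but no number. The forecaster pictured Au4 sitting on the triple bond, slipped a little towards C5, with positive character left on C3, where the methyl group helped to hold it, and mistakenly thought that the electron-rich aryl ring did so too, though that ring sits on C5 and would stabilise positive charge there instead. The forecaster judged N1 a good nucleophile, yet reasoned that it had to give up its conjugation with the ring and that the endo closure of the five-membered ring demanded a strong bend in the alkyne before N1 could reach C3. That geometric cost, rather than any electronic weakness, was taken to set a moderate barrier, with the distant chlorinated sulfonyl-bearing ring adding only a small inductive effect. The product was read as a neutral-like vinyl gold joined to an ammonium nitrogen, its lone pair tied up and the new ring without real aromaticity. The forecaster set a strong carbon-gold sigma bond and a new carbon-nitrogen bond against the lost alkyne pi bond and the charge concentrated on nitrogen, and it judged the step only slightly downhill. From that near balance the forecaster placed the saddle at the centre or slightly early, with gold sliding onto C5.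

B: What did the calculation find?

A: OrbMol v2 aims to copy ωB97M-V/def2-TZVPD, and a small network trained at this level on like steps corrected its electronic energies. Zero-point energy is left out of the electronic energies. Barriers are counted from the starting minimum, in gas-phase electronic energy. The path crosses a saddle point 13.2 kcal/mol above the start. One starting conformer underlies the barrier. The guess for the barrier, 14.0 kcal/mol, ended up 0.8 kcal/mol too high.

B: Where does the step end?

A: The second minimum sits 8.2 kcal/mol below the first. On end minus start the forecaster said -4.0 kcal/mol, which is 4.2 kcal/mol too high.

B: What do the two reacting bonds look like?

A: At the saddle point C3-N1 is 2.33 Å, in the product form 1.52 Å. The forecast of 2.05 Å for C3-N1 at the transition state came out 0.28 Å too short. Au4-C3 is 2.27 Å in the reactant form, 2.73 Å at the saddle and 3.06 Å in the product form. For Au4-C3 at the saddle the guess was 2.70 Å, 0.03 Å too short.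

B: How does the metal travel along the alkyne?

A: At the saddle point Au4-C5 comes to 2.11 Å; it is 2.33 Å in the reactant form and 2.07 Å in the product form. The guess that Au4 starts out slipped towards C5 did not hold, as in the reactant form it sits slightly nearer C3. In the reactant form C5-C3 is 1.23 Å, at the saddle point 1.26 Å, in the product form 1.33 Å. The angle Au4-C5-C3 reads 105° at the saddle, against 72° in the reactant form and 127° in the product form. At the saddle point the angle P2-Au4-C5 is 176°, in the product form 179°.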